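Notes to self, structures up front: `O=C1c2c(cccc2)CN1[C@@H]([C@H](CC)C)[C@]([O-:3])([NH2+:10]CCC)OC.[c:5]1(=[O:2])[nH:7]cccc1>>O(C)[C@]([OH:3])([C@@H](N1C(=O)c2c(C1)cccc2)[C@H](CC)C)[NH:10]CCC.[c:5]1([OH:2])cccc[n:7]1`.

The forecaster's first thought on seeing these structures was that the pyridone would bridge the two charged sites of the substrate. The step is a proton relay through 2-pyridone which converts a zwitterionic tetrahedral adduct into the neutral one. Reading the drawing: O3-H7 and H10-O2 form, N10-H10 and N7-H7 break. O3 and N10 both hang on one carbon, which also bears the methoxy group. O3 carries the formal minus and N10 the formal plus. In the pyridone, N7 carries H7 and the neighbouring C5 carries O2.

The forecaster reasoned that the charge-separated reactant would be very poorly stabilised in the gas phase. It thought that O3 would be a strong base and that the N10 site would be a strong acid. Neutralising both charges should drive the step. The forecaster reasoned that the reactant would survive as a shallow minimum only through its two weak contacts to the pyridone. The barrier should then mainly reflect the cost of compressing the cyclic array and of starting to stretch the two nitrogen-hydrogen bonds.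

The forecaster expected the two transfers to be concerted but asynchronous. It argued that O3 would give the strongest driving force and that the ring nitrogen-hydrogen bond of the pyridone would be fairly acidic. H7 should therefore move first, with N7-H7 clearly stretched at the saddle point. The forecaster reasoned that H10 should come second, since O2 should gain basicity only as N7 loses its proton. H10 should still sit mainly on N10, with a strong contact to O2.

The neural network potential OrbMol v2 produced both energies and geometries. Barriers start from the minimum at the start of the path, as gas-phase electronic energy; at the start of the path the molecules lie together as a single complex.

For the energy of the step, the calculation lands on a -1.8 kcal/mol reaction energy from start to end of the path, with the products together as one complex. The climb comes out as a 4.0 kcal/mol barrier. The blind forecast of 3.0 kcal/mol for the barrier ended up 1.0 kcal/mol too low. The start is one located arrangement of the partners, in one conformer, which need not be the lowest.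

Now the geometry. On the pyridone side, the reactant shows N7-H7 of length 1.06 Å at the path's reactant end. The next picture has N7-H7 measuring 1.37 Å in the transition state. The forecast of 1.28 Å for N7-H7 came out 0.09 Å too short. On the oxygen side of H7, the computed lengths are O3-H7 at 1.13 Å in the transition structure and O3-H7 at 0.99 Å at the path's end. The bond orders are Wiberg values, by GFN2-xTB. For H7 they give an N7-H7 bond order of 0.33 in the transition structure and an O3-H7 bond order of 0.53.

Now H10. The N10 side shows N10-H10 measuring 1.04 Å at the start of the path and, in the next picture, N10-H10 at 1.10 Å at the transition state. N7-H7 in the transition state, 1.37 Å, is longer than N10-H10, 1.10 Å. Around this proton the bond orders are an N10-H10 bond order of 0.69 at the transition state, an H10-O2 bond order of 0.20 and an O2-C5 bond order of 1.39. For the oxygen side of H10, the optimised structures have an H10-O2 length of 1.00 Å at the path's end and H10-O2 at 1.48 Å in the transition structure. The guess of 1.45 Å for H10-O2 turned out 0.03 Å too short. The potential was built to copy ωB97M-V in def2-TZVPD. To match DFT on like steps, the energy of the saddle point was lowered by three tenths of a kcal/mol. Electronic energies include no zero-point energy, while a hydrogen moves in this step. Not drawn is a hydrogen bond at the start and at the transition state, from a hydrogen on nitrogen of the substrate to a carbonyl oxygen of the substrate.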